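`C[C@@:2]1(c2ccc(F)cc2)[CH2:4][C:5](=O)[O:9]1`

C2 carries a methyl group and a para-fluorophenyl group, and it is bonded to the ring oxygen O9 and to the methylene carbon C4. Next to C4 stands the carbonyl carbon C5, which is also bonded to O9. The lactone ring has four members.

The step is drawn as `C[C@@:2]1(c2ccc(F)cc2)[CH2:4][C:5](=O)[O:9]1>>C[C:2](c1ccc(F)cc1)=[CH2:4].O=[C:5]=[O:9]`.

The step drawn here, read from left to right, is a loss of carbon dioxide from a beta-lactone ([2+2] cycloreversion to an alkene).

What stands on each side? On the left is one molecule, the lactone `C[C@@:2]1(c2ccc(F)cc2)[CH2:4][C:5](=O)[O:9]1`, with a configuration drawn at C2. On the right are two molecules, the alkene `[CH2:4]=[C:2](C)c1ccc(F)cc1` and carbon dioxide `O=[C:5]=[O:9]`. The alkene holds C2 and C4, and carbon dioxide holds C5, O9 and the former carbonyl oxygen.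

Which bonds are gone? C4-C5 breaks, which parts the methylene carbon from the carbonyl carbon. C2-O9 breaks as well, which parts the ring oxygen from the carbon bearing the two substituents.

Which bonds are new? No pair of atoms unbonded in the lactone is bonded in the products. C4-C2 rises to a double bond, and O9-C5 rises to a double bond.

What do the reacting atoms look like on the product side? C4 is the terminal methylene carbon of the alkene, C2 has no configuration marked, and C5 bears two oxygens.

One set of geometries, optimised at B3LYP-D3(BJ)/def2-SVP, serves both levels; reaction energies are differences between the separate, relaxed molecules of the two sides; electronic energies in the gas phase are used throughout.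

This step's reaction energy reads -8.6 kcal/mol at B3LYP-D3(BJ)/def2-SVP and -14.2 kcal/mol at B3LYP-D3(BJ)/def2-TZVP; the shift is -5.6 kcal/mol.

In this class, with 172 steps counted, the median shift is -6.0 kcal/mol, with eight of ten between -6.7 kcal/mol and -5.1 kcal/mol; among those counted, this step lies inside that span.

For a further step in this class, the estimate of the reaction energy at B3LYP-D3(BJ)/def2-TZVP is the value at B3LYP-D3(BJ)/def2-SVP less 6.0 kcal/mol, with a margin of 0.9 kcal/mol, as far as that span reaches from the median; the margin is on the shift between the two levels alone, not on how accurate either level is.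

For this step the rule yields -8.6 kcal/mol less 6.0 kcal/mol, that is -14.6 kcal/mol, against -14.2 kcal/mol at B3LYP-D3(BJ)/def2-TZVP, a gap of 0.4 kcal/mol, inside the margin.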